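`c1coc(/[C:3](=[CH:8]\CCC[CH:7]=[CH2:6])[CH:9]=[CH2:5])n1`

An oxazole ring sits on C3 in `c1coc(/[C:3](=[CH:8]\CCC[CH:7]=[CH2:6])[CH:9]=[CH2:5])n1>>c1coc([C:3]2=[CH:9][CH2:5][CH2:6][C@H:7]3CCC[C@@H:8]32)n1`, and that is where we begin. On its other two sides C3 holds C8, by a double bond, and C9, by a single bond. C9 is double-bonded to the methylene end C5. C8 carries a chain of three methylene groups, and that chain ends at C7, which is double-bonded to the methylene end C6. On the right of the arrow we read a six-membered ring fused to a five-membered ring.

As drawn, from left to right, this step is an intramolecular Diels-Alder reaction.

Two bonds form, C8-C7 and C5-C6. C3-C9 rises to a double bond. C8-C3, C9-C5 and C7-C6 each drop to a single bond. The transition state on this path has a trans ring fusion.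

What would we expect from these structures? The forecaster reasoned that the barrier would come mainly from lost conjugation across C5, C9, C3 and C8 and from the demands of the chain. The forecaster thought the oxazole ring on C3 would do little to polarize the ends of that unit, and it expected one continuous stage. The forecaster reasoned that the chain would keep C7 near C8 and that C8-C7 should run ahead of C5-C6. It reasoned that both bonds would be partly formed at the transition state, which should then sit midway between the two ends.

Before we go along the path, a word on the numbers: unless something else is named, barriers are counted from the minimum at the reactant end of the path and given in electronic energy, in the gas phase, at B3LYP-D3(BJ)/def2-SVP. Bond orders are Wiberg bond orders in the IAO basis.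

We put our eyes on C8-C7 and C5-C6. 5% of the way along the stretch of the path in which the bonds change, the electronic energy at B3LYP-D3(BJ)/def2-SVP in the gas phase lies 9.6 kcal/mol above the minimum at the reactant end of the path; C8-C7 measures 2.59 Å (bond order 0.07), C5-C6 measures 2.73 Å (0.06).

Where does the transition state lie? The transition state lies at 46% of the stretch of the path in which the bonds change. The blind forecast that the transition state would be central does not hold: early or late is judged here by the bond orders: on average the two forming bonds have come 37% of their way at the transition state (early under 40%, late over 60%), which makes it early; the place on the way, in per cent of the stretch, is a second measure.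

How high is that saddle point? The calculation gives a barrier that comes to 24.1 kcal/mol above the minimum at the reactant end of the path, in electronic energy at ωB97M-V/def2-TZVP//B3LYP-D3(BJ)/def2-SVP in the gas phase. The path's own profile has a barrier that comes to 19.6 kcal/mol above the minimum at the reactant end of the path, in electronic energy at B3LYP-D3(BJ)/def2-SVP in the gas phase. The blind forecast of 24.0 kcal/mol for the barrier in electronic energy above the minimum at the reactant end of the path at B3LYP-D3(BJ)/def2-SVP in the gas phase came out 4.4 kcal/mol too high.

Which of the two new bonds moves first? The blind forecast that C8-C7 would change before C5-C6 along the path does not hold: along the path C8-C7 and C5-C6 change together. C8-C7 is half changed at 53% of the stretch of the path in which the bonds change, and C5-C6 is half changed at 54% of that stretch. The blind forecast that the path would run in one stage holds: along the path the bonds change in one stage.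

We go back to C8-C7 and C5-C6 once more, just beyond the saddle point. 50% of the way along the stretch of the path in which the bonds change, the electronic energy at B3LYP-D3(BJ)/def2-SVP in the gas phase lies 19.3 kcal/mol above the minimum at the reactant end of the path; C8-C7 measures 2.14 Å (bond order 0.44), C5-C6 measures 2.24 Å (0.43). From the point at 50% of that stretch the energy has 56.6 kcal/mol yet to fall to the minimum at the product end of the path. The step as a whole has a -37.3 kcal/mol reaction energy between the minima at the two ends of the path, in electronic energy at B3LYP-D3(BJ)/def2-SVP in the gas phase.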